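Take nothing on trust and begin with the drawing: `COc1ccc2[nH]c(C(=O)N3CC(=O)N(Cc4ccccc4)[C@@H]([N:4]4CCC(Cc5ccccc5)CC4)C3)cc2c1.C[CH2:7][Br:6]>>COc1ccc2[nH]c(C(=O)N3CC(=O)N(Cc4ccccc4)[C@@H]([N@+:4]4([CH2:7]C)CC[C@@H](Cc5ccccc5)CC4)C3)cc2c1.[Br-:6]`. What sits on the reacting atoms? N4 carries three carbons and no hydrogen. Two of those carbons are methylene groups of a saturated ring that bears a benzyl group on its opposite carbon. The third is a methine carbon of a second ring, and that same carbon also bears an amide nitrogen with a benzyl group of its own. Beyond it, a carbonyl links the other nitrogen of that second ring to a methoxyindole. On the other side, C7 is a methylene carbon with Br6 on it and a methyl group beside it.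

In kind, the step is a halide displacement at carbon by a tertiary amine. Two changes are required: N4-C7 forms and C7-Br6 breaks. On the right of the drawing, N4 bears four carbons and a formal positive charge, and Br6 stands alone as bromide.

The drawing is silent on the transition state. How far from C7 do N4 and Br6 stand in it? The computed structure shows lengths of 2.08 Å for N4-C7 and 2.56 Å for C7-Br6 in the transition state. Two lengths alone leave a question open: what are these contacts in the molecules on either side? The bromoethane has C7-Br6 at 1.96 Å at the start of the path, and the product has N4-C7 of length 1.52 Å at the path's product end. What angle do the three atoms make at the transition state? The geometry shows an angle N4-C7-Br6 of 156° at the saddle.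

Distances are one measure, and a second is wanted. Here GFN2-xTB supplied both the charges and the Wiberg bond orders. How much bond does each contact carry at the saddle point? The two contacts carry an N4-C7 bond order of 0.30 in the transition state and a C7-Br6 bond order of 0.55. Which partner gives up charge, and which receives it? The substrate has given up charge at the transition state, and the bromoethane has taken up charge at the saddle point.

One question remains: how high is this saddle point? Before any energy is named: gas-phase electronic energy is meant, counted from the separate molecules, if nothing else is said. Both energies and geometries were computed with OrbMol v2 (a neural network potential). The calculation arrives at a barrier that comes to 24.4 kcal/mol. The path started from one initial conformer. The potential approximates ωB97M-V in def2-TZVPD.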